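In `N[C:7](O)([OH:3])[C:6](O)(O)[NH:4]O>>N[C@@:7](O)([NH:4]O)[C:6](O)(O)[OH:3]`, C7-N4 and C6-O3 have to form and C7-O3 and C6-N4 have to break: what barrier does this step have?

The class of this step gathers steps that start from one molecule, drawn from two public data sets and recomputed alike, in each of which, as here, a carbon-nitrogen bond forms, a carbon-oxygen bond forms, a carbon-nitrogen bond breaks and a carbon-oxygen bond breaks. For the class it counts which bonds change and which of them share an atom, nothing else in the molecule; no member has more than 10 non-hydrogen atoms.

The reactant is an open chain with no ring as drawn, built on the neighbouring carbons C6 and C7, each of which has four single bonds to non-hydrogen atoms. C7 bears an amino group, a hydroxyl group and the hydroxyl oxygen O3. C6 bears two hydroxyl groups and N4, the nitrogen of a hydroxyamino group, which carries one hydrogen and a hydroxyl group of its own. No atom of the molecule carries a formal charge. At the saddle point the reacting atoms C7, O3, C6 and N4 form a ring of four atoms. The product is again an open chain, in which the new C7-N4 bond gives C7 an amino group, a hydroxyl group and the hydroxyamino group. The new C6-O3 bond gives C6 three hydroxyl groups. With four different substituents, C7 is now a stereocentre, and the product is drawn with one configuration there.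

Electronic energies in the gas phase, barriers from the minimum at the reactant end of the path; both levels on geometries from B3LYP-D3(BJ)/def2-SVP. +6.5 kcal/mol: by so much this step's barrier moves from B3LYP-D3(BJ)/def2-SVP, 85.0 kcal/mol, to ωB97M-V/def2-TZVP, 91.5 kcal/mol. Of its class 107 steps are computed alike: for them that move has a median of +1.4 kcal/mol, and eight of ten lie between -1.9 kcal/mol and +6.9 kcal/mol: this step lies inside that span. Here the allowance outweighs the class's median move, +1.4 kcal/mol; the barrier at ωB97M-V/def2-TZVP of a next step computed alike is estimated by its barrier at B3LYP-D3(BJ)/def2-SVP with the class's median added, give or take 5.5 kcal/mol: eight of ten or more of the counted steps lay inside. Left as it stands, this step's 85.0 kcal/mol at B3LYP-D3(BJ)/def2-SVP lies 6.5 kcal/mol from its barrier at ωB97M-V/def2-TZVP; once the median is added the distance is 5.1 kcal/mol (the sum: 86.4 kcal/mol): within the allowance. This step belongs to the 107 steps counted.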